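We begin with what the forecaster could see: the two structures, the bonds that change, the level and the medium. It could see no number of the calculation, and neither do we yet. So here is the step on the board: `C[CH2:2][C:6](=O)/[CH:5]=[N:3]/O>>C[CH2:2][N:3](O)[CH:5]=[C:6]=O`.

Let us read it slowly, atom by atom, and stay with the drawing for a moment. On the left, C2, the methylene carbon of the ethyl group, is bonded to the carbonyl carbon C6. C6 is bonded to C5, and C5 is joined by a double bond to N3, which carries the hydroxyl group. On the right, C2 is bonded to N3, and C6 is the central carbon of a ketene, double-bonded to C5 and to its oxygen. So C2-N3 forms and C2-C6 breaks. C6-C5 rises to a double bond and C5-N3 drops to a single bond. The reacting atoms C2, N3, C5 and C6 form a ring of four atoms at the transition state.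

Now we follow the forecaster's thinking. The forecaster pictured a shift of the ethyl group across a three-atom frame. The forecaster reasoned that a shift of this kind was disfavoured by the orbital picture. It reasoned that C2 would have to bridge C6 and N3 in a tight arrangement with partial bonds to both. The methyl group on C2 should offer only mild stabilisation, and the hydroxyl group on N3 should make the nitrogen less willing to accept a new bond. The product was expected to be less stable than the conjugated reactant, so the step should be uphill. The forecaster argued that the bridged geometry and the uphill step would together set the barrier. It expected both C2-C6 and C2-N3 to be stretched at the saddle point, with the forming bond the tighter of the two. The forecaster concluded that the transition state would be late.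

Now we turn to the calculation. Unless something else is named, an energy here is an electronic energy at ωB97M-V/def2-TZVP on geometries from B3LYP-D3(BJ)/def2-SVP in the gas phase, and a barrier is counted from the minimum at the reactant end of the path. Across the whole step the calculation has a reaction energy of 26.2 kcal/mol in electronic energy between the minima at the two ends of the path at ωB97M-V/def2-TZVP//B3LYP-D3(BJ)/def2-SVP in the gas phase. How high is the saddle point? With the saddle point and the minima on both sides kept as optimised at B3LYP-D3(BJ)/def2-SVP, the barrier in electronic energy above the minimum at the reactant end of the path in the gas phase comes to 88.1 kcal/mol at B3LYP-D3(BJ)/def2-SVP, 95.8 kcal/mol at M06-2X/def2-TZVP and 95.0 kcal/mol at ωB97M-V/def2-TZVP. The blind forecast of 65.0 kcal/mol for the barrier in electronic energy above the minimum at the reactant end of the path at ωB97M-V/def2-TZVP//B3LYP-D3(BJ)/def2-SVP in the gas phase came out 30.0 kcal/mol too low.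

On to the geometry. The old bond starts with C2-C6 at 1.52 Å at the reactant end of the path. The optimised saddle point has C2-C6 at 2.27 Å at the transition state. The forecast of 2.15 Å for C2-C6 came out 0.12 Å too short, which counts as a hit.

The new bond we take from the other end of the path, with C2-N3 at 1.46 Å at the product end of the path. At the saddle point we read C2-N3 at 2.15 Å at the transition state. The forecast of 2.05 Å for C2-N3 came out 0.10 Å too short, which counts as a hit.

What about the electrons in this ring of atoms? The bond orders are of Wiberg's kind, in the IAO basis and the charges are IAO charges, at B3LYP-D3(BJ)/def2-SVP. On C2 the calculation has a charge of -0.28 e on C2 at the reactant end of the path and a charge of -0.27 e on C2 at the transition state. On C6 we write down a charge of 0.36 e on C6 at the reactant end of the path and a charge of 0.36 e on C6 at the transition state.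

Then the bonds themselves, all four of them. The two bonds to C2 carry a bond order of 0.44 for C2-N3 and a bond order of 0.30 for C2-C6. The frame beside them carries a bond order of 1.44 for C6-C5 and a bond order of 1.28 for C5-N3.

How far along are the bonds to C2? C2-N3 stands at 44% of its change in bond order, and C2-C6 stands at 70% of its change in bond order. On average the two forming and breaking bonds stand at 57% of their change in bond order. The saddle point has a synchronicity of 0.77 at the transition state. As for its place along the path, the blind forecast that the transition state would be late does not hold: the saddle point is central.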